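`CC(C)(C)c1cccc(-[c:2]2[n:5][s:1][c:9](=O)[o:4]2)c1`

Notes to self, starting from the drawing. The ring of the reactant has five atoms. It runs C2, N5, S1, C9, O4. C2 carries a benzene ring with a tert-butyl group on it and is bonded to N5 and O4. C9 carries the exocyclic carbonyl oxygen and sits between S1 and O4. S1 and N5 carry no substituent.

The step as drawn: `CC(C)(C)c1cccc(-[c:2]2[n:5][s:1][c:9](=O)[o:4]2)c1>>CC(C)(C)c1cccc([C:2]#[N+:5][S-:1])c1.O=[C:9]=[O:4]`.

As drawn, from left to right, this step is a loss of carbon dioxide from a 1,3,4-oxathiazol-2-one to a nitrile sulfide.

Two ring bonds break, C2-O4 and S1-C9. Carbon dioxide leaves with C9 and O4, and C2, N5 and S1 stay joined.

The forecaster reasoned that the stability of carbon dioxide would drive the step. It thought the loss of delocalisation in the ring and the high-energy dipole would offset that drive. It expected the climb to need strong heating. The forecaster judged S1-C9 to be the weakest link in the ring and C2-O4 to be stiffer. It expected S1-C9 to lengthen first and C2-O4 to follow. The forecaster reasoned that the aryl group on C2 would help C2 as O4 departs and would keep the path from stopping at an intermediate. The path should run in one stage through one transition state. That transition state should need both bonds already stretched and should sit central.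

Now the path itself. Barriers are counted from the minimum at the reactant end of the path; unless something else is named they are given in electronic energy, in the gas phase, at B3LYP-D3(BJ)/def2-SVP. Bond orders are Wiberg bond orders in the IAO basis and charges are IAO charges.

Take C2-O4 and S1-C9 along the path. At 26% of the stretch of the path in which the bonds change the electronic energy at B3LYP-D3(BJ)/def2-SVP in the gas phase is 26.1 kcal/mol above the minimum at the reactant end of the path, with C2-O4 at 1.79 Å (bond order 0.60), S1-C9 at 2.00 Å (0.77).

Where does the transition state lie? The transition state lies at 48% of the stretch of the path in which the bonds change. The blind forecast that the transition state would be central does not hold: judged by how far the bond changes have come, the transition state is late.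

The calculation gives a barrier of 33.3 kcal/mol in electronic energy above the minimum at the reactant end of the path at B3LYP-D3(BJ)/def2-SVP in the gas phase. Beside it stands a barrier of 40.8 kcal/mol in electronic energy above the minimum at the reactant end of the path at ωB97M-V/def2-TZVP//B3LYP-D3(BJ)/def2-SVP in the gas phase. The blind forecast of 36.0 kcal/mol for the barrier in electronic energy above the minimum at the reactant end of the path at B3LYP-D3(BJ)/def2-SVP in the gas phase lies 2.7 kcal/mol over the calculated value.

Do C2-O4 and S1-C9 change together or one after the other? The blind forecast that S1-C9 would change before C2-O4 along the path does not hold: along the path C2-O4 changes before S1-C9. C2-O4 is half changed at 32% of the stretch of the path in which the bonds change, and S1-C9 is half changed at 48% of that stretch. At the transition state, S1-C9 is less advanced than C2-O4. As for the shape of the path, the blind forecast that the path would run in one stage holds: along the path the bonds change in one stage.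

Back to C2-O4 and S1-C9 on the product side of the saddle. At 98% of the stretch of the path in which the bonds change the electronic energy at B3LYP-D3(BJ)/def2-SVP in the gas phase is 18.7 kcal/mol above the minimum at the reactant end of the path, with C2-O4 at 2.50 Å (bond order 0.02), S1-C9 at 2.70 Å (0.11).

The point at 98% of that stretch is not the path's end: its energy stands 10.6 kcal/mol above the minimum at the product end of the path. The step has a reaction energy of 8.1 kcal/mol in electronic energy between the minima at the two ends of the path at B3LYP-D3(BJ)/def2-SVP in the gas phase.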